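Take the drawing and read off what sits at each reacting atom: `O=C/[CH:5]=[CH:6]/COC/[CH:3]=[CH:2]/[CH:8]=[CH2:4]>>O=C[C@@H:5]1[CH2:4][CH:8]=[CH:2][C@@H:3]2COC[C@H:6]21`. The step drawn here, read from left to right, is an intramolecular Diels-Alder reaction. What do you see at C5? A formyl group, the aldehyde, and one hydrogen. Its double-bond partner, C6, carries one hydrogen and a methylene group, and that methylene is bound to the ether oxygen. Read on through the oxygen and you meet a second methylene, which sits on C3. So the ether chain links C6 and C3, and everything that reacts here belongs to one molecule. And the remaining carbons? C3 is doubly bonded to C2, C2 is singly bonded to C8, and C8 is doubly bonded to C4. C2 and C8 carry one hydrogen each, and C4 is a methylene end with two hydrogens. That makes C3, C2, C8 and C4 the diene, and C5 and C6 the dienophile.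

Which bonds change? Two bonds form: C4-C5 forms between the methylene end and the carbon bearing the formyl group, and C3-C6 forms between the two carbons that carry the ether chain. C5-C6 drops to a single bond. In the diene, C4-C8 drops to a single bond, C2-C3 drops to a single bond, and C8-C2 rises to a double bond.

What is new in the product? A six-membered carbocycle of C5, C4, C8, C2, C3 and C6, fused along C3-C6 to a five-membered ring that holds the ether oxygen. C5 now bears one hydrogen and the formyl group, C4 is a ring methylene, and C3 and C6 each keep one hydrogen. B3LYP-D3(BJ)/def2-SVP for energies, geometries and harmonic frequencies alike, an ideal gas at 298.15 K and 1 atm; in this class one molecule passes through the saddle point, and barriers count from the reactant at its lowest located minimum. From electronic to Gibbs free energy a barrier adds three changes: zero-point energy, thermal enthalpy, and entropy times minus the temperature. 20.0 kcal/mol in electronic energy, 24.0 kcal/mol in free energy: a correction of +4.0 kcal/mol. By itself the entropy term is +4.4 kcal/mol: on one molecule's way to the saddle point, translation and nearly all rotation stay as they were. 338 reactions counted for the class: a median correction of +4.1 kcal/mol, four in five between +2.8 kcal/mol and +5.1 kcal/mol; here it lies inside that range. For a further reaction of the class: its electronic barrier plus 4.1 kcal/mol, margin 1.3 kcal/mol: enough in at least four of five counted reactions. 20.0 kcal/mol plus 4.1 kcal/mol makes 24.1 kcal/mol; computed: 24.0 kcal/mol; the gap, 0.1 kcal/mol, lies inside the margin.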